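We start from the drawing, `C[C:8](C)=[O+:3][O-:1].N#Cc1ccc(C[NH2:9])cc1>>C[C:8](C)([O:3][OH:1])[NH:9]Cc1ccc(C#N)cc1`, and from what sits on the reacting atoms. Two methyl groups sit on C8, and C8 is double-bonded to O3. O3 carries a formal positive charge, and O1 beside it carries a formal negative charge. On the other molecule, N9 bears two hydrogens, one of them H9, and a methylene group. That methylene group stands on a benzene ring with a cyano group in the para position. Partner A is `C[C:8](C)=[O+:3][O-:1]`, which bears O1, O3 and C8, and partner B is `N#Cc1ccc(C[NH2:9])cc1`, which bears H9 and N9. The step drawn here, read from left to right, is an addition of an N-H bond across a carbonyl oxide.

Let us mark up the board. Two bonds form, C8-N9 and O1-H9, and N9-H9 breaks. C8-O3 drops to a single bond. The formal charges on O3 and O1 are gone in the product. That leaves us with open questions. What is H9 doing while C8-N9 forms? Is there an intermediate on the way? Which partner gives electrons? What does it cost to bend each partner into shape?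

We go to the saddle point. The optimised structure has lengths of 2.07 Å for C8-N9 and 1.73 Å for O1-H9 and 1.06 Å for N9-H9 at the transition state. For scale, the ends of the path have C8-N9 measuring 1.47 Å at the product end of the path, O1-H9 measuring 0.98 Å and N9-H9 measuring 1.03 Å at the reactant end of the path. Now we need a common yardstick: the bond orders are of Wiberg's kind, in the IAO basis and the charges are IAO charges, at B3LYP-D3(BJ)/def2-SVP. How far has each bond come? The transition state carries a C8-N9 bond order of 0.35 at the transition state, an O1-H9 bond order of 0.14 and an N9-H9 bond order of 0.77. C8-N9 has made 36% of its change in bond order, and O1-H9 has made 12% of its change in bond order. N9-H9 has made 13% of its change in bond order. As for H9, along the path O1-H9 and N9-H9 change together, and N9-H9 and O1-H9 are about equally far along at the transition state. Where does that place the saddle point between reactant and product? On average the three forming and breaking bonds stand at 20% of their change in bond order at the transition state, and this is an early transition state. On our question about an intermediate, the path runs in one stage.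

Back to the electrons. At N9 we compare a charge of -0.55 e on N9 at the reactant end of the path with a charge of -0.43 e on N9 at the transition state. At O1 we compare a charge of -0.49 e on O1 at the reactant end of the path with a charge of -0.54 e on O1 at the transition state. For the frontier orbitals, the gap from the HOMO of partner B to the LUMO of partner A at B3LYP-D3(BJ)/def2-SVP, 5.1 eV, is larger than the gap from the HOMO of partner A to the LUMO of partner B at B3LYP-D3(BJ)/def2-SVP, 4.4 eV.

Now the energies: unless something else is named, barriers are counted from the separated molecules and given in electronic energy, in the gas phase, at ωB97M-V/def2-TZVP//B3LYP-D3(BJ)/def2-SVP. How high is the barrier? The calculation arrives at a barrier that comes to -2.9 kcal/mol above the separated molecules, in electronic energy at ωB97M-V/def2-TZVP//B3LYP-D3(BJ)/def2-SVP in the gas phase. From the complex, the partners face a barrier that comes to 7.5 kcal/mol above the complex of the two partners, in electronic energy at ωB97M-V/def2-TZVP//B3LYP-D3(BJ)/def2-SVP in the gas phase. The separated molecules first bind to a complex that lies 10.4 kcal/mol below them; the saddle point lies above that complex and below the separated molecules: hence the minus sign.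

What about the cost of bending? The electronic distortion energy of partner B at B3LYP-D3(BJ)/def2-SVP in the gas phase, 2.9 kcal/mol, is smaller than that of partner A, 15.8 kcal/mol. Against this cost we write an electronic interaction energy of -24.6 kcal/mol between the two distorted partners at the transition state at B3LYP-D3(BJ)/def2-SVP in the gas phase. Where does the step end? In the calculation it ends with a -44.3 kcal/mol reaction energy between the separate, relaxed molecules of the two sides, in electronic energy at ωB97M-V/def2-TZVP//B3LYP-D3(BJ)/def2-SVP in the gas phase.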